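Student: How far does the barrier of this carbene addition move when a 4-chlorophenyl group on the carbon beside the triple bond is replaced by a methoxycarbonyloxy group?

Tutor: Let us draw both reactions and read them slowly. The 4-chlorophenyl member is `[Cl:8][C:2][Cl:9].CC(C)(c1ccc(Cl)cc1)[C:6]#[CH:4]>>CC(C)(c1ccc(Cl)cc1)[C:6]1=[CH:4][C:2]1([Cl:8])[Cl:9]`, and the methoxycarbonyloxy member is `[Cl:8][C:2][Cl:9].COC(=O)OC(C)(C)[C:6]#[CH:4]>>COC(=O)OC(C)(C)[C:6]1=[CH:4][C:2]1([Cl:8])[Cl:9]`. In each one the carbene carbon C2, holding Cl8 and Cl9, meets the triple bond between C4 and C6. Two bonds form, C2-C4 and C2-C6, and the product of each reaction has a three-membered ring. C4-C6, drawn as a triple bond in the reactant, is drawn as a double bond in that ring.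

Now find the change. C4 carries its hydrogen. C6 carries a carbon with two methyl groups, and the varied group sits on that carbon. It therefore stands on neither reacting atom but one atom away from C6. In one member that carbon is joined to a ring carbon of the chlorinated benzene ring. In the other it is joined to an oxygen, and behind that oxygen come the carbonyl carbon and the methoxy group.

This leaves three questions. What happens to the barrier? What happens at the transition state? What happens at the end of the step?

Take the barrier. Here is the footing for the energies: what follows is electronic energy at ωB97M-V/def2-TZVP on geometries from B3LYP-D3(BJ)/def2-SVP in the gas phase, with each barrier counted from the separated molecules, wherever nothing else is named. For your question, going from the methoxycarbonyloxy member to the 4-chlorophenyl member lowers the barrier in electronic energy above the separated molecules at ωB97M-V/def2-TZVP//B3LYP-D3(BJ)/def2-SVP in the gas phase by 1.2 kcal/mol, from 3.0 kcal/mol to 1.8 kcal/mol.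

Next, look at each member's transition state. For the bonds, bond orders are Wiberg bond orders in the IAO basis, at B3LYP-D3(BJ)/def2-SVP. Where on the path does the saddle point stand? In the calculation, the transition state is early in both members.

The varied group hangs on the side of C6, so the bond to ask about is C2-C6, and then C2-C4. How much of its change in bond order has each bond made in the two members, and how evenly do the pair change? The two members are about the same in the mean share of their change in bond order that the two forming bonds have made, the share of its change in bond order that C2-C4 has made, the share of its change in bond order that C2-C6 has made and the synchronicity, all at the transition state.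

Where does the step end? Both members close the same ring, and for the energy of that closure, the reaction energy in electronic energy between the separate, relaxed molecules of the two sides at ωB97M-V/def2-TZVP//B3LYP-D3(BJ)/def2-SVP in the gas phase for the methoxycarbonyloxy member, -69.2 kcal/mol, and that for the 4-chlorophenyl member, -68.4 kcal/mol, are about the same.

One more pair of barriers remains, for you to set beside the pair you have already seen: the barrier in electronic energy above the separated molecules at B3LYP-D3(BJ)/def2-SVP in the gas phase for the methoxycarbonyloxy member, -1.9 kcal/mol, is higher than that for the 4-chlorophenyl member, -3.5 kcal/mol.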